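Look at what sits on the reacting atoms in `C[C:7](CC1OCCO1)([CH3:9])[N+:3](=[O:4])[O-:8]>>C[C:7](CC1OCCO1)=[CH2:9].[N:3](=[O:4])[OH:8]`. The starting material, `C[C:7]([CH3:9])(CC1OCCO1)[N+:3](=[O:4])[O-:8]`, has no hydrogen on C7: its four neighbours are N3 of the nitro group, two methyl groups and a methylene link to a five-membered ring with two oxygens, a cyclic acetal. One of those methyl groups is C9, and H9 is one of its three hydrogens. In the nitro group, N3 is drawn with a positive charge, a double bond to O4 and a single bond to O8, which bears the negative charge. The step drawn here, read from left to right, is a five-centre loss of nitrous acid from a nitroalkane. Two bonds break, C7-N3 and H9-C9. The new H9-O8 bond joins the hydrogen from C9 to the oxygen drawn with the negative charge. C9-C7 rises to a double bond, which makes `[CH2:9]=[C:7](C)CC1OCCO1` an alkene with a terminal methylene at C9. In the other product, `[O:4]=[N:3][OH:8]`, nitrous acid, O8 bears the former H9 and N3 carries no charge. B3LYP-D3(BJ)/def2-SVP, gas phase, for energies, geometries and harmonic frequencies alike; in this class one molecule passes through the saddle point, and both barriers count from the reactant at its lowest located minimum. No vibration is ever at rest; what all of them keep at absolute zero is the zero-point energy, and its change enters the barrier. With zero-point energy the barrier of this step reads 38.1 kcal/mol, in electronic energy 43.3 kcal/mol: they differ by the correction, -5.2 kcal/mol. Among 94 steps of this class the correction runs from -5.5 kcal/mol to -4.9 kcal/mol in four cases of five, with -5.3 kcal/mol as its median; the step told here lies inside that range. The electronic barrier of a further step, lowered by 5.3 kcal/mol, estimates the barrier with zero-point energy; the margin, 0.4 kcal/mol, was enough for at least four in five counted steps. On this step the rule predicts 38.0 kcal/mol, the calculation finds 38.1 kcal/mol, 0.1 kcal/mol away, inside the margin.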